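Student: In this reaction, do the two new carbon-carbon bonds form at one pace, and how high is the barrier?

Tutor: Begin with the ring of six atoms in which the bonds change, and read it off the drawing: `CS/[CH:2]=[CH:3]/[CH:1]=[CH2:9].C[C:4](C(=O)C(F)(F)F)=[CH2:6]>>CS[C@@H:2]1[CH:3]=[CH:1][CH2:9][CH2:6][C@:4]1(C)C(=O)C(F)(F)F`. Going round, the ring runs C9, C1, C3, C2, C4, C6 and back to C9. As drawn, from left to right, this step is a Diels-Alder reaction. Partner A is `[CH2:9]=[CH:1]/[CH:3]=[CH:2]/SC`, which bears C1, C2, C3 and C9, and partner B is `[CH2:6]=[C:4](C)C(=O)C(F)(F)F`, which bears C4 and C6.

Now walk round that ring. C9 is the methylene end of partner A, and C2, at its other end, carries a methylthio group. C6 is the methylene end of partner B, and C4 carries a methyl group and the trifluoroacetyl group. Two bonds form, C9-C6 and C2-C4, and they close the ring. C9-C1, C3-C2 and C6-C4 each drop to a single bond, and C1-C3 rises to a double bond. The two new bonds therefore join atoms with quite different substituents. Do they form at one pace? Which partner gives up electrons? What does it cost to bend each partner into shape? And where between reactants and product does the transition state stand?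

Look at the forming bonds in the optimised transition state, which is endo with respect to the trifluoroacetyl group: C9-C6 at the transition state, 2.03 Å, is shorter than C2-C4, 2.96 Å. For scale, compare C9-C6 measuring 1.53 Å at the product end of the path and C2-C4 measuring 1.56 Å.

How far has each bond come? The bond orders are of Wiberg's kind, in the IAO basis and the charges are IAO charges, at B3LYP-D3(BJ)/def2-SVP. The bond order of C2-C4 at the transition state, 0.09, is smaller than that of C9-C6, 0.48. C9-C6 has covered 47% of the way to its product bond order at the transition state, whereas C2-C4 has covered 9% of the way to its product bond order. The two forming bonds have made 28% of their change in bond order on average. This is an early transition state.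

On your question of pace, along the path C9-C6 changes before C2-C4. The path runs in two stages through a single transition state, with no minimum between them. The saddle point has a single imaginary frequency of 413i cm-1. C9-C6 makes up 96% of the stretching of the two forming bonds in the imaginary mode.

Next, the electrons. At the saddle point, partner A has given up 0.22 e of charge at the transition state, and partner B has taken up 0.22 e of charge at the transition state. The frontier orbitals offer two pairings: the gap from the HOMO of partner A to the LUMO of partner B at B3LYP-D3(BJ)/def2-SVP, 3.1 eV, is smaller than the gap from the HOMO of partner B to the LUMO of partner A at B3LYP-D3(BJ)/def2-SVP, 6.9 eV.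

Then the cost of bending the partners. The setting, unless another is named: electronic energy, ωB97M-V/def2-TZVP//B3LYP-D3(BJ)/def2-SVP, the gas phase, with a barrier measured from the separated molecules. The electronic distortion energy of partner A at B3LYP-D3(BJ)/def2-SVP in the gas phase, 11.5 kcal/mol, is smaller than that of partner B, 14.5 kcal/mol. Against this cost stands an electronic interaction energy of -23.9 kcal/mol between the two distorted partners at the transition state at B3LYP-D3(BJ)/def2-SVP in the gas phase.

Now the height you asked about: the calculation gives an 11.8 kcal/mol barrier at ωB97M-V/def2-TZVP//B3LYP-D3(BJ)/def2-SVP in the gas phase, in electronic energy, above the separated molecules. The step closes with a reaction energy of -43.3 kcal/mol at ωB97M-V/def2-TZVP//B3LYP-D3(BJ)/def2-SVP in the gas phase, in electronic energy, between the separate, relaxed molecules of the two sides.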